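Look at the groups on and next to the reacting atoms in `O=[N+]([O-])/[CH:6]=[CH:4]/[CH:1]=[CH2:5].CN(C)C(=O)C[CH:9]=[O:8]>>CN(C)C(=O)C[C@@H:9]1[C@H:6]([N+](=O)[O-])[CH:4]=[CH:1][CH2:5][O:8]1`. The nitro group sits directly on C6, one end of the four-carbon chain, and C5 at the other end is a plain methylene end. In the other molecule C9 is the aldehyde carbon, double-bonded to O8, and one methylene link separates it from the dimethylamide group.

The step drawn here, read from left to right, is a hetero-Diels-Alder reaction of a diene with a heterodienophile. Partner A is `[CH2:5]=[CH:1]/[CH:4]=[CH:6]/[N+](=O)[O-]`, which bears C1, C4, C5 and C6, and partner B is `CN(C)C(=O)C[CH:9]=[O:8]`, which bears O8 and C9.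

C6-C9 forms and C5-O8 forms, so a six-membered ring closes. In the same step C9-O8 drops to a single bond, C6-C4 and C1-C5 drop to single bonds, and C4-C1 rises to a double bond.

The forecaster reasoned that the nitro group drains electron density from the chain and leaves C5 as the most electrophilic carbon. The aldehyde oxygen should then begin to bind to C5 and push electron density along the chain toward C6. C6 should then close onto C9 as that carbon becomes cation-like. The forecaster concluded that C5-O8 would be further along than C6-C9 at the transition state. It expected a short C5-O8 and a long C6-C9 there. The forecaster judged both partners to be electron-poor. It reasoned that an aldehyde would be a reluctant partner for ring closure with no activator present. That reluctance should show up in the barrier.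

The optimised saddle point has a single imaginary frequency of 536i cm-1 and lengths of 2.11 Å for C6-C9 and 1.92 Å for C5-O8 at the transition state. For the new carbon-carbon bond, the forecast of 2.48 Å for C6-C9 came out 0.37 Å too long. The forecast of 1.98 Å for C5-O8 came out 0.06 Å too long, which counts as a hit. The path ends with C6-C9 measuring 1.54 Å at the product end of the path and C5-O8 measuring 1.42 Å.

Charges are IAO charges and bond orders are Wiberg bond orders in the IAO basis, at B3LYP-D3(BJ)/def2-SVP. How far has each forming bond come? C6-C9 has covered 44% of the way to its product bond order at the transition state, and C5-O8 has covered 45% of the way to its product bond order. The blind forecast that C5-O8 would be further along than C6-C9 at the transition state does not hold: at the transition state, C5-O8 and C6-C9 are about equally far along. The calculation gives a synchronicity of 0.98 at the transition state, and the transition state is central. Along the path the bonds change in one stage.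

Next, the height of the climb. Here the level is ωB97M-V/def2-TZVP//B3LYP-D3(BJ)/def2-SVP in the gas phase, energies are told in electronic energy and a barrier is measured from the separated molecules, save where something else is named. The transition state computed for this step is the endo one; the exo one lies lower in energy. The step has to clear a 22.1 kcal/mol barrier at ωB97M-V/def2-TZVP//B3LYP-D3(BJ)/def2-SVP in the gas phase, in electronic energy, above the separated molecules. The blind forecast of 27.0 kcal/mol for the barrier in electronic energy above the separated molecules at ωB97M-V/def2-TZVP//B3LYP-D3(BJ)/def2-SVP in the gas phase came out 4.9 kcal/mol too high.

What does it cost to bend each partner into shape? The electronic distortion energy of partner B at B3LYP-D3(BJ)/def2-SVP in the gas phase, 15.7 kcal/mol, is smaller than that of partner A, 29.8 kcal/mol. The 29.8 kcal/mol of electronic energy to distort partner A, the 15.7 kcal/mol of electronic energy to distort partner B and the electronic interaction energy of -30.1 kcal/mol between them add up to the barrier of 15.4 kcal/mol in electronic energy above the separated molecules at B3LYP-D3(BJ)/def2-SVP in the gas phase.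

Past the saddle point, the step comes to a reaction energy of -30.5 kcal/mol at ωB97M-V/def2-TZVP//B3LYP-D3(BJ)/def2-SVP in the gas phase, in electronic energy, between the separate, relaxed molecules of the two sides.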